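A student asks: when this ring loses carbon dioxide, how far apart do the E-alkene path and the Z-alkene path lie?

Let us begin with what the drawing tells us. The ring of `C[C@H]1C=C(c2ccc(Cl)cc2)CC(=O)O1` has six atoms. With labels it reads `C[C@H:8]1[CH:4]=[C:6](c2ccc(Cl)cc2)[CH2:2][C:7](=O)[O:1]1`, and we can walk round it. O1 is bonded to C8, and C8 carries a methyl group and a hydrogen. Next to C8 stands C4, a ring carbon with one hydrogen, joined by a double bond to C6. C6 carries the chlorophenyl group. Then comes C2, a methylene group, and then C7, the carbonyl carbon of the ester group, which closes the ring back to O1.

Now look at what has to change. Two bonds break, C2-C7 and C8-O1, and carbon dioxide leaves with C7 and O1. C2-C6 rises to a double bond and C4-C8 rises to a double bond. O1-C7 gains double-bond character, and C6-C4 drops to a single bond.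

This list of bonds is the same on both paths. The two differ in the new double bond at C4-C8. One path is `C[C@H:8]1[CH:4]=[C:6](c2ccc(Cl)cc2)[CH2:2][C:7](=O)[O:1]1>>C/[CH:8]=[CH:4]/[C:6](c1ccc(Cl)cc1)=[CH2:2].O=[C:7]=[O:1]`, and it gives the E-alkene `C=C(/C=C/C)c1ccc(Cl)cc1`. The other is `C[C@@H:8]1[CH:4]=[C:6](c2ccc(Cl)cc2)[CH2:2][C:7](=O)[O:1]1>>C/[CH:8]=[CH:4]\[C:6](c1ccc(Cl)cc1)=[CH2:2].O=[C:7]=[O:1]`, and it gives the Z-alkene `[CH2:2]=[C:6](/[CH:4]=[CH:8]\C)c1ccc(Cl)cc1`. Its reactant is drawn with the opposite configuration at C8, so the two drawn reactants are mirror images, but either enantiomer can take either path.

What would one say from the structures alone? The forecaster reasoned that the methyl group would sit on the outside of the forming diene on the E-alkene path. It reasoned that the same group would be pushed to the inside on the Z-alkene path, but mistakenly placed it between hydrogens on C4 and C2; an inside methyl group faces a hydrogen on C2 and points away from the one on C4. The forecaster thought that this inside position would add cost at the transition state. It expected the starting ring on that path to be in a less stable arrangement as well. The aryl group on C6 should act equally on both paths. The forecaster expected that the E-alkene path would have the lower barrier. It also guessed a size for the gap.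

Unless something else is named, an energy here is an electronic energy at ωB97M-V/def2-TZVP on geometries from B3LYP-D3(BJ)/def2-SVP in the gas phase, and a barrier is counted from the reactant at its lowest located minimum. On the order of the two barriers, the blind forecast that the E-alkene path would have the lower barrier holds: the barrier in electronic energy above the reactant at its lowest located minimum at ωB97M-V/def2-TZVP//B3LYP-D3(BJ)/def2-SVP in the gas phase on the E-alkene path, 37.7 kcal/mol, is lower than that on the Z-alkene path, 48.7 kcal/mol. The blind forecast of 4.0 kcal/mol for the gap by which the E-alkene path would lie below the other, both barriers taken in electronic energy above the reactant at its lowest located minimum at ωB97M-V/def2-TZVP//B3LYP-D3(BJ)/def2-SVP in the gas phase, came out 7.0 kcal/mol too small.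

Set side by side, the barrier in electronic energy above the reactant at its lowest located minimum at ωB97M-V/def2-TZVP//B3LYP-D3(BJ)/def2-SVP in the gas phase of the E-alkene path lies 11.0 kcal/mol below that of the Z-alkene path, and the E-alkene path is favoured over the Z-alkene path, of the paths computed.

To follow the bonds at the two saddle points we need a measure: the bond orders are of Wiberg's kind, in the IAO basis, at B3LYP-D3(BJ)/def2-SVP. Start with the two breaking bonds. At the E-alkene transition state, C8-O1 is further along than C2-C7. Turning to the other path, C8-O1 is further along than C2-C7 at the Z-alkene transition state. As for where each saddle point stands on its path, the transition state is central in both paths. The two paths are about the same in the mean share of their change in bond order that the two breaking bonds have made and the share of its change in bond order that C8-O1 has made, all at the transition state.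

What differs is the carbon-carbon bond: the share of its change in bond order that C2-C7 has made at the Z-alkene transition state, 34%, is larger than that at the E-alkene transition state, 27%. Each saddle point carries a synchronicity as well: the synchronicity at the Z-alkene transition state, 0.61, is larger than that at the E-alkene transition state, 0.54.

What of the two sides of the reaction, once the molecules have separated? The reaction energy in electronic energy between the separate, relaxed molecules of the two sides at ωB97M-V/def2-TZVP//B3LYP-D3(BJ)/def2-SVP in the gas phase on the E-alkene path, 3.6 kcal/mol, is lower than that on the Z-alkene path, 6.1 kcal/mol.

For a second pair of barriers, the barrier in electronic energy above the reactant at its lowest located minimum at B3LYP-D3(BJ)/def2-SVP in the gas phase on the Z-alkene path, 42.2 kcal/mol, is higher than that on the E-alkene path, 32.0 kcal/mol.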